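Student: How high is the barrier when this azide adds to this alkene, and what does the transition state look like?

Tutor: Let us begin with what the forecaster could see and what it could not. It had the structures, the bonds that change, the level, the medium and the question, and it had no number from the calculation. You can look at the same drawing: `C[N:4]=[N+:8]=[N-:7].N#CC[CH:1]=[CH2:6]>>C[N:4]1[N:8]=[N:7][C@@H:1](CC#N)[CH2:6]1`. The step drawn here, read from left to right, is a 1,3-dipolar cycloaddition of an azide to an alkene. Partner A is `C[N:4]=[N+:8]=[N-:7]`, which bears N4, N7 and N8, and partner B is `[CH2:6]=[CH:1]CC#N`, which bears C1 and C6.

Take your time with the atoms. The azide is three nitrogens in a row. N4 carries the methyl group, N7 is the terminal nitrogen and N8 stands between them. In the alkene, C6 is the methylene end of the double bond and C1 carries the cyanomethyl group. Two new bonds must form, N4-C6 and N7-C1, and they close a ring of five atoms in the product. In the drawing N4-N8 drops to a single bond, and C6-C1 drops to a single bond as well.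

From there the forecaster reasoned forward. It reasoned that the barrier would come mostly from bending the azide and pyramidalizing the alkene carbons. The forecaster judged that the cyanomethyl group would act only mildly because it saw no conjugation with the double bond. It concluded that the barrier should be that of an unactivated alkene. The forecaster expected N4-C6 to be the more advanced bond because it saw C6 as the unsubstituted carbon. It expected N7-C1 to trail because it pictured N7 approaching the substituted carbon at a shallower angle. The forecaster pictured both new bonds as still incomplete at the saddle point, and it concluded that the transition state should be central.

Let us leave that reasoning there and turn to the calculation, taking the shape of the saddle point before the height of the barrier. The optimised structure has N4-C6 measuring 2.11 Å at the transition state. The forecast of 2.12 Å for N4-C6 came out 0.01 Å too long, which counts as a hit. At the other end of the azide, the structure has N7-C1 measuring 2.17 Å. The forecast of 2.28 Å for N7-C1 came out 0.11 Å too long, which counts as a hit. Laid side by side, N7-C1 at the transition state, 2.17 Å, is longer than N4-C6, 2.11 Å. Once the ring is closed, the minimum has N4-C6 measuring 1.46 Å at the product end of the path and N7-C1 measuring 1.49 Å.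

Bond orders are Wiberg bond orders in the IAO basis and charges are IAO charges, at B3LYP-D3(BJ)/def2-SVP. With that convention in hand, how far have the bonds come? The saddle point carries an N4-C6 bond order of 0.36 at the transition state and an N7-C1 bond order of 0.35. Inside the partners the same structure has an N4-N8 bond order of 1.44, a C6-C1 bond order of 1.56 and an N8-N7 bond order of 2.10. N4-C6 stands at 37% of its change in bond order, and N7-C1 stands at 35% of its change in bond order. The two forming bonds have made 36% of their change in bond order on average, with a synchronicity of 0.98 at the transition state. Along the path N4-C6 and N7-C1 change together. Along the path the bonds change in one stage. The blind forecast that the transition state would be central does not hold: the transition state is early.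

Next, the charges on two of the reacting atoms. N4 begins with a charge of -0.28 e on N4 at the reactant end of the path and reaches a charge of -0.18 e on N4 at the transition state. C1 begins with a charge of -0.12 e on C1 at the reactant end of the path and reaches a charge of -0.15 e on C1 at the transition state. Over each whole molecule the saddle point shows a net charge of 0.00 e on partner A at the transition state and a net charge of 0.00 e on partner B at the transition state.

Then comes the energy. For all that follows, energies are given in electronic energy at ωB97X-D/def2-TZVP//B3LYP-D3(BJ)/def2-SVP in the gas phase and a barrier is counted from the complex of the two partners, unless something else is named. The whole step comes with a -25.0 kcal/mol reaction energy in electronic energy between the minima at the two ends of the path at ωB97X-D/def2-TZVP//B3LYP-D3(BJ)/def2-SVP in the gas phase. What does it cost the two molecules to take their saddle point shapes? The electronic distortion energy of partner B at B3LYP-D3(BJ)/def2-SVP in the gas phase, 7.7 kcal/mol, is smaller than that of partner A, 21.4 kcal/mol. The contact between them brings an electronic interaction energy of -18.1 kcal/mol between the two distorted partners at the transition state at B3LYP-D3(BJ)/def2-SVP in the gas phase.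

Last comes the height of the climb itself, which was your opening question. Keeping the structures of the saddle point and of the minima on both sides as B3LYP-D3(BJ)/def2-SVP gave them, the barrier in electronic energy above the complex of the two partners in the gas phase is 18.6 kcal/mol at B3LYP-D3(BJ)/def2-SVP, 17.1 kcal/mol at B3LYP-D3(BJ)/6-31G(d), 20.8 kcal/mol at B3LYP-D3(BJ)/def2-TZVP, 17.7 kcal/mol at PBE0-D3(BJ)/def2-SVP and 24.2 kcal/mol at ωB97X-D/def2-TZVP. The blind forecast of 19.0 kcal/mol for the barrier in electronic energy above the complex of the two partners at ωB97X-D/def2-TZVP//B3LYP-D3(BJ)/def2-SVP in the gas phase came out 5.2 kcal/mol too low.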